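`COc1cccc([C@:7]2(C)[CH:5]=[CH:1][CH2:9]2)c1`

Two groups sit on C7 in the step `COc1cccc([C@:7]2(C)[CH:5]=[CH:1][CH2:9]2)c1>>COc1cccc(/[C:7](C)=[CH:5]\[CH:1]=[CH2:9])c1`: a methyl group and a phenyl ring that carries a methoxy group meta to the carbon joined to C7. With C5 and C9 as its other neighbours, C7 is a quaternary stereocentre in the reactant `COc1cccc([C@:7]2(C)[CH:5]=[CH:1][CH2:9]2)c1`. The ring of the reactant is four-membered. It runs from C7 to C5, on to C1, on to C9 and back to C7. C5 and C1 each bear one hydrogen and share the double bond of that ring, so the aryl group on C7 stands next to an alkene carbon. C9 is a methylene group, joined by single bonds to C7 and to C1. The bond between C7 and C9 thus joins the carbon that bears both groups to the methylene carbon.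

The product `[CH2:9]=[CH:1]/[CH:5]=[C:7](/C)c1cccc(OC)c1` has no such ring. Its carbons C7, C5, C1 and C9 form an open chain, with the methyl group and the aryl ring still on C7 and with C9 as a terminal methylene group. Reactant and product are isomers, built from the same atoms. Going through the two drawings bond by bond, C7-C9 breaks. C7-C5 rises to a double bond, C1-C9 rises to a double bond, and C5-C1 drops to a single bond. The two double bonds of the product are separated by the single bond C5-C1, and the aryl ring stands at the C7 end of this diene. The drawn product carries one defined geometry about the double bond at C7. What the drawings leave open is the height of the saddle point between these two minima.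

Each number in a solvent rests on single points at the gas-phase geometries, in electronic energy at B3LYP-D3(BJ)/def2-SVP, and is set against the gas phase; the barrier is counted from the minimum at the reactant end of the path; up to 0.5 kcal/mol counts as about the same. For the opening of the ring, the calculation finds a barrier of 33.1 kcal/mol in the gas phase. The conductor-like model lowers the barrier by 0.5 kcal/mol in acetonitrile and lowers it by 0.3 kcal/mol in toluene: both count as about the same as in the gas phase. The methoxy group stands on the aryl ring in both drawn structures. SMD leaves the barrier unchanged to the tenth of a kcal/mol in acetonitrile and raises it by 0.3 kcal/mol in toluene: both count as about the same as in the gas phase. The two continuum models part most for toluene: SMD gives a barrier 0.6 kcal/mol higher than the conductor-like model. The charges are IAO charges. The labelled atoms are the ring carbons of the reactant, C7, C5, C1 and C9: C7-C9 breaks, C7-C5 and C1-C9 rise to double bonds, and C5-C1 drops to a single bond. Signs aside, the labelled atoms bear about as much charge at the transition state as at the reactant end of the path. In every 100 steps computed alike whose labelled atoms bear about as much charge, signs aside, at the transition state, acetonitrile in the conductor-like model lowers the barrier in 54, raises it in 13 and leaves it about the same in 33: this step belongs to the 33 with about the same barrier; in SMD acetonitrile leaves this step's barrier about the same.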